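Bonds that have to be broken and made, straight from the drawing: `O=[C:7]1[CH2:3][C@@H:6](c2ccccn2)[CH2:2]1>>O=[C:7]=[CH2:3].c1ccc([CH:6]=[CH2:2])nc1`. As drawn, from left to right, this step is a [2+2] cycloreversion of a cyclobutanone to a ketene and an alkene. C3-C6 and C2-C7 are the two bonds that break, and they sit opposite each other in the ring, sharing no atom. Cutting both leaves two two-carbon pieces, C7 with C3 and C6 with C2. Each of those pairs is already joined in the reactant, so no connection appears between atoms that were apart.

The reactant `O=[C:7]1[CH2:3][CH:6](c2ccccn2)[CH2:2]1` is a four-membered carbon ring, running C7, C3, C6, C2 and back to C7. C7 is the carbonyl carbon, with its oxygen outside the ring and single bonds to C3 and C2. C3 and C2 are both methylene carbons, each sitting between C7 and C6. C6 is the one ring carbon with a substituent: it carries a hydrogen and a pyridine ring, attached through the pyridine carbon next to the ring nitrogen. None of the bonds of the pyridine ring is among those that change.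

Two molecules come out. C3-C7 rises to a double bond in the ketene `[CH2:3]=[C:7]=O`, where C7 bears the oxygen and C3 is a terminal methylene. C6-C2 rises to a double bond in the alkene `[CH2:2]=[CH:6]c1ccccn1`, where C6 bears the hydrogen and the pyridine ring and C2 is a terminal methylene.

Electronic energies in the gas phase, barriers from the reactant at its lowest located minimum; both levels on geometries from B3LYP-D3(BJ)/def2-SVP. At B3LYP-D3(BJ)/def2-SVP this step's barrier is 43.8 kcal/mol, at ωB97M-V/def2-TZVP 52.3 kcal/mol: a move by +8.5 kcal/mol. Of its class 41 steps are computed alike: for them that move has a median of +5.6 kcal/mol, and eight of ten lie between +4.2 kcal/mol and +8.9 kcal/mol: this step lies inside that span. The barrier at B3LYP-D3(BJ)/def2-SVP with the class's median added came within 3.3 kcal/mol of the barrier at ωB97M-V/def2-TZVP in eight of ten or more of these steps: allow for as much on a next step of the class. Tried on this step: 49.4 kcal/mol expected, 52.3 kcal/mol found at ωB97M-V/def2-TZVP: off by 2.9 kcal/mol, inside the allowance.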